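`C[c:7]1oc(=O)[cH:2][cH:5][cH:4]1.FC(F)(F)[C:8]#[CH:1]>>C[C@:7]12OC(=O)[C@H:2]([CH:5]=[CH:4]1)[C:8](C(F)(F)F)=[CH:1]2`

`C[c:7]1oc(=O)[cH:2][cH:5][cH:4]1.OC[C:8]#[CH:1]>>C[C@@:7]12OC(=O)[C@@H:2]([CH:5]=[CH:4]1)[C:8](CO)=[CH:1]2`

As drawn, from left to right, either reaction is a Diels-Alder reaction of a 2-pyrone with an alkyne.

The pyrone is the same in the trifluoromethyl member and the hydroxymethyl member: a six-membered ring of five carbons and one oxygen, with a carbonyl carbon on one side of that oxygen and C7, which carries a methyl group, on the other. Going round the ring from the carbonyl carbon, the atoms are C2, C5 and C4, and C4 closes back onto C7. Each member brings this ring a terminal alkyne, with C8 triple-bonded to C1 and a hydrogen on C1.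

Two new carbon-carbon bonds form in both reactions: C2-C8 and C7-C1. As drawn, no bond breaks. Within the old ring, C5-C4 rises to a double bond, C2-C5 drops to a single bond, and C4-C7 drops to a single bond. C8-C1 ends up as a double bond.

The one changed group sits directly on C8, a reacting atom that gains a bond: a trifluoromethyl group in the trifluoromethyl member, a hydroxymethyl group in the hydroxymethyl member.

Each product is a bicycle with C7 and C2 as bridgeheads. Three bridges link them: C4 and C5, C1 and C8, and the ring oxygen with the carbonyl carbon.

No lower barrier is named where the two lie within 1.0 kcal/mol; the level B3LYP-D3(BJ)/def2-SVP and the gas phase hold for every barrier here; the zero of both barriers is the separated molecules; both kinds of energy rest on the geometries computed at B3LYP-D3(BJ)/def2-SVP, and the harmonic frequencies are computed there too; a free energy here means 298.15 K and an ideal gas at 1 atm for every molecule; two freely moving molecules have become one body at the saddle point, which trades translation and rotation for vibration, and the free energy counts this trade where the electronic energy does not.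

The trifluoromethyl member comes to a barrier of 16.4 kcal/mol in electronic energy, the hydroxymethyl member to one of 18.1 kcal/mol; the gap is 1.7 kcal/mol, and the lower barrier is the trifluoromethyl member's.

For the trifluoromethyl member the barrier in free energy is 29.6 kcal/mol, for the hydroxymethyl member it is 32.1 kcal/mol; the gap is 2.5 kcal/mol, and the lower barrier is the trifluoromethyl member's.

The trifluoromethyl member's barrier moves by +13.2 kcal/mol from electronic energy to free energy, the hydroxymethyl member's by +14.0 kcal/mol; taken as the hydroxymethyl member's barrier less the trifluoromethyl member's, the gap is +1.7 kcal/mol in electronic energy and +2.5 kcal/mol in free energy, a move of 0.8 kcal/mol.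

For the 533 pairs counted in this class, which 315 reactions make up, the sizes of the moves have these medians: 13.3 kcal/mol for a barrier, 0.6 kcal/mol for a gap; for eight of ten gaps the move is 1.9 kcal/mol or less; 344 of the pairs have a gap that is called in electronic energy: in free energy the order is kept in 265 of these, turned round in 4 and too close to call in 75; the count holds this pair too.

Should a further pair of this class come up, what the gap is in electronic energy serves as the estimate in free energy, and 1.9 kcal/mol is what eight of ten keep within; a single barrier is another matter: its median move, 13.3 kcal/mol, is at least twice the gap's, 0.6 kcal/mol; the 1.9 kcal/mol comes from the spread of the gaps' moves and holds nothing of the error of the harmonic treatment.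

For this pair the gap's move is 0.8 kcal/mol: within the 1.9 kcal/mol of eight in ten; the trifluoromethyl member has the lower barrier in electronic energy and in free energy alike: the order holds.

How often such an estimate holds was counted on some computed cases of the class; for further cases it may hold less often.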